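Question: for the fragmentation of `C[CH2:9][CH2:2][NH:3][NH:5]C` into `[CH2-]/[NH+]=N\C` and `CC`, how high is the barrier at each of the levels applied to it?

The bonds change within a ring of five atoms at the saddle point: H5, N5, N3, C2 and C9. In the labelled reactant `C[NH:5][NH:3][CH2:2][CH2:9]C`, N5 carries a methyl group and the hydrogen H5, N5 is bonded to N3, N3 to the methylene carbon C2, and C2 to the next methylene carbon C9, which bears the terminal methyl group. Two bonds break and one forms. The N5-H5 bond breaks and the C2-C9 bond breaks, while C9-H5 forms, so that C9 leaves with its methyl group and with H5 as `C[CH3:9]`. What stays is `C/[N:5]=[NH+:3]\[CH2-:2]`, drawn with a negative formal charge on C2 and a positive one on N3. The N3-N5 bond rises to a double bond in that drawing. The whole change reads `C[NH:5][NH:3][CH2:2][CH2:9]C>>C/[N:5]=[NH+:3]\[CH2-:2].C[CH3:9]`.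

The saddle point and the minima on both sides of it were optimised at B3LYP-D3(BJ)/def2-SVP in the gas phase; the other levels are single points on those geometries. Three things are open. How high is the barrier at the geometry's own level? What does each of the other levels give for it? What does the reaction itself cost at each level?

A convention comes before any energy: what follows is electronic energy at B3LYP-D3(BJ)/def2-SVP in the gas phase wherever nothing else is named, with each barrier counted from the minimum at the reactant end of the path.

For the barriers, on the geometries optimised at B3LYP-D3(BJ)/def2-SVP, the saddle point's and those of the minima on both sides, the barrier in electronic energy above the minimum at the reactant end of the path in the gas phase comes to 73.1 kcal/mol at B3LYP-D3(BJ)/def2-SVP, 79.0 kcal/mol at M06-2X/def2-TZVP and 79.3 kcal/mol at ωB97M-V/def2-TZVP.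

Now the reaction energies. At the geometry's own level the calculation finds a reaction energy of 24.3 kcal/mol in electronic energy between the minima at the two ends of the path at B3LYP-D3(BJ)/def2-SVP in the gas phase. The next level yields a reaction energy of 29.1 kcal/mol in electronic energy between the minima at the two ends of the path at M06-2X/def2-TZVP//B3LYP-D3(BJ)/def2-SVP in the gas phase. The third level has a reaction energy of 29.6 kcal/mol in electronic energy between the minima at the two ends of the path at ωB97M-V/def2-TZVP//B3LYP-D3(BJ)/def2-SVP in the gas phase.

The shifts of the barrier remain, in the same order of levels. Set against B3LYP-D3(BJ)/def2-SVP, M06-2X/def2-TZVP//B3LYP-D3(BJ)/def2-SVP raises the barrier, counted from the minimum at the reactant end of the path, by 5.9 kcal/mol, both in electronic energy in the gas phase. Set against B3LYP-D3(BJ)/def2-SVP, ωB97M-V/def2-TZVP//B3LYP-D3(BJ)/def2-SVP raises the barrier, counted from the minimum at the reactant end of the path, by 6.1 kcal/mol, both in electronic energy in the gas phase.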